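As drawn in `C[N:7]1[C:2](=[O:3])[C:6](=[O:4])[CH:5]=[C:1]1c1ccc(-c2ccco2)cc1>>C/[N:7]=[C:1](\c1ccc(-c2ccco2)cc1)[CH:5]=[C:6]=[O:4].[C-:2]#[O+:3]`, a methyl group sits on N7 and a phenyl ring on C1, and that phenyl ring carries a furan ring at its para position. As drawn, from left to right, this step is a loss of carbon monoxide from a pyrrole-2,3-dione to an imidoylketene.

The reactant has a five-membered ring of N7, C2, C6, C5 and C1. C2 is a carbonyl carbon between N7 and C6, with O3 doubly bonded to it, and N7-C2 is the amide bond of the ring. C6 is a second carbonyl carbon, bearing O4, and it stands between C2 and C5. The two carbonyl groups therefore sit on neighbouring ring atoms. C5 bears the one hydrogen on the ring and is double-bonded to C1, and C1 bears the aryl group and closes the ring to N7.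

Two bonds break, N7-C2 and C2-C6, and these are the two ring bonds at C2. The ring opens, and C2 departs with O3 as carbon monoxide, the second product, in which C2-O3 is a triple bond. No pair of atoms that stood apart in the reactant becomes bonded. In the open-chain product, N7-C1 rises to a double bond, giving an imine whose nitrogen bears the methyl group and whose carbon bears the aryl group. C5-C1 drops to a single bond. C6-C5 rises to a double bond, and C6 now bears two double bonds, to C5 and to O4: the ketene unit, with the hydrogen still on C5.

The geometries come from B3LYP-D3(BJ)/def2-SVP; the barriers, electronic energies in the gas phase, count from the reactant at its lowest located minimum. -4.5 kcal/mol: by so much this step's barrier moves from B3LYP-D3(BJ)/def2-SVP, 45.8 kcal/mol, to B3LYP-D3(BJ)/def2-TZVP, 41.3 kcal/mol. In its class, 125 steps computed alike, the same change comes to -5.1 kcal/mol in the median and to between -5.6 kcal/mol and -4.6 kcal/mol in eight of ten: this step lies over the upper end of that span. For a next step of this class computed alike: add the class's median to the barrier at B3LYP-D3(BJ)/def2-SVP and allow for 0.5 kcal/mol: in eight of ten or more of these steps the sum lay that near the barrier at B3LYP-D3(BJ)/def2-TZVP. This step's own sum, 40.7 kcal/mol, misses its barrier at B3LYP-D3(BJ)/def2-TZVP by 0.6 kcal/mol: more than the allowance; with nothing added the two barriers lie 4.5 kcal/mol apart; this step is itself among the 125 steps counted.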